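The question is which bonds change in the step `C1[C@@H]2[C@H]1[CH2:2][C@@H:8]2[OH:7]>>C1[C@@H]([CH:8]=[O:7])[C@H]1[CH3:2]`, and what its barrier comes to. On C8 of `[OH:7][C@H:8]1[CH2:2][C@H]2C[C@H]21` sits a hydroxyl group, O7 bearing H7, and the carbon beside it, C2, is a methylene carbon. What is called its class here: steps of two public data sets, computed anew, whose bonds form, break and change in order between the same elements and in the same pattern as this one's.

C8 also bears one hydrogen atom and is joined to a bridgehead carbon. C2 is joined to the other bridgehead carbon and bears two hydrogen atoms. The two bridgehead carbons are bonded to each other, and each bears one hydrogen atom. With C8 and C2 they make up a four-membered ring. The same two bridgehead carbons share a three-membered ring with a further methylene carbon, which carries no label, so the reactant is a bicyclic alcohol of five carbon atoms, its two rings fused along the bond between the bridgeheads. No other substituent stands on the skeleton. The reaction has one molecule on each side, and the two species are isomers.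

In the step, O7-H7 breaks and C2-H7 forms, so H7 passes from oxygen to carbon. C8-C2 breaks as well, which opens the four-membered ring. O7-C8 rises to a double bond. At the saddle point the reacting atoms C2, H7, O7 and C8 form a ring of four atoms. Neither the bond between the bridgeheads nor any bond of the three-membered ring is among those that change.

The product `[CH3:2][C@H]1C[C@H]1[CH:8]=[O:7]` is a cyclopropane with two new groups: an aldehyde group, C8 doubly bonded to O7 and keeping its hydrogen, on one former bridgehead, and a methyl group, C2 now bearing the former H7, on the other.

Counted from the minimum at the reactant end of the path: electronic energies, gas phase, geometries from B3LYP-D3(BJ)/def2-SVP throughout. This step's barrier is 73.3 kcal/mol at B3LYP/def2-SVP and 72.9 kcal/mol at B3LYP-D3(BJ)/def2-SVP: it moves by -0.4 kcal/mol. Among the 194 steps of its class computed alike the median move is 0.0 kcal/mol; between -0.4 kcal/mol and +0.4 kcal/mol lie eight of ten: this step lies at the lower edge of that span. Between B3LYP/def2-SVP and B3LYP-D3(BJ)/def2-SVP the class's median move is small, 0.0 kcal/mol: on a next step of this class computed alike it is the allowance that counts: 0.4 kcal/mol around the barrier at B3LYP/def2-SVP with the median added, as in eight of ten or more of these steps. For this step too the sum came within the allowance: 73.3 kcal/mol, 0.4 kcal/mol from its barrier at B3LYP-D3(BJ)/def2-SVP; taken as it is, the barrier at B3LYP/def2-SVP misses that at B3LYP-D3(BJ)/def2-SVP by 0.4 kcal/mol; this step is itself among the 194 steps counted.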